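Start at the reactant end of the path, with the two molecules on the left of the arrow and nothing yet joined. The whole change, with the reacting atoms numbered, is `C=C[N:1]=[N+:7]=[N-:2].Clc1ccc([C:6]#[CH:9])cc1>>C=C[n:1]1[n:7][n:2][cH:9][c:6]1-c1ccc(Cl)cc1`.

The step drawn here, read from left to right, is a 1,3-dipolar cycloaddition of an azide to an alkyne.

Take the azide first, `C=C[N:1]=[N+:7]=[N-:2]`. It carries a vinyl group on N1. From N1 the chain of nitrogens runs through N7, which has a formal plus charge, to N2, which has a formal minus charge. The alkyne, `Clc1ccc([C:6]#[CH:9])cc1`, has its triple bond between C6 and C9. C6 carries the benzene ring, with the chlorine on the opposite side of that ring, and C9 carries a hydrogen.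

Two new bonds must form, N1-C6 and N2-C9. The nitrogen with the vinyl group is joined to the carbon with the aryl ring, and the end nitrogen N2 is joined to the carbon with the hydrogen. The product is `C=Cn1nncc1-c1ccc(Cl)cc1`. It holds a five-membered ring made of three nitrogens in a row and two carbons. Every atom on the left of the arrow stands on the right, so the equation shows no by-product. The vinyl double bond and the chlorine appear unchanged on both sides. What a chemist planning this step wants to know is the height of the climb and the energy that comes free.

The setting, unless another is named: electronic energy, B3LYP-D3(BJ)/def2-SVP, the gas phase; a barrier is measured from the complex of the two partners. Bond orders are Wiberg bond orders in the IAO basis.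

Watch the two pairs of atoms, N1 with C6 and N2 with C9. In the calculation, at 25% of the stretch of the path in which the bonds change the electronic energy at B3LYP-D3(BJ)/def2-SVP in the gas phase is 19.2 kcal/mol above the complex of the two partners, with N1-C6 at 2.30 Å (bond order 0.20), N2-C9 at 2.14 Å (0.29).

Where does the transition state lie? The transition state is reached at 29% of the stretch of the path in which the bonds change.

How high is it? The climb comes out as a barrier above the complex of the two partners, in electronic energy at B3LYP-D3(BJ)/def2-SVP in the gas phase that comes to 19.4 kcal/mol, with a barrier above the complex of the two partners, in electronic energy at ωB97M-V/def2-TZVP//B3LYP-D3(BJ)/def2-SVP in the gas phase that comes to 24.5 kcal/mol beside it.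

How far have the bond changes come at that point? Judged by how far the bond changes have come at the transition state, 22% on average (under 40% early, over 60% late), the transition state is early; the per cent of the stretch says where it lies on the way, which is another measure. The path runs in one stage.

Turn once more to N1-C6 and N2-C9. At 52% of the stretch of the path in which the bonds change the electronic energy at B3LYP-D3(BJ)/def2-SVP in the gas phase is 9.4 kcal/mol above the complex of the two partners, with N1-C6 at 2.07 Å (bond order 0.50), N2-C9 at 1.77 Å (0.75).

The path goes on beyond the point at 52% of that stretch: the energy there is still 73.6 kcal/mol above the minimum at the product end of the path. The calculation gives a -64.2 kcal/mol reaction energy between the minima at the two ends of the path, in electronic energy at B3LYP-D3(BJ)/def2-SVP in the gas phase.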